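In `O=[C:4]1[CH:5]=[C:8](C2OCCO2)[CH2:7]1>>O=[C:4]=[CH:5][C:8](C1OCCO1)=[CH2:7]`, one bond has to break, C4-C7, and no bond forms. Now read the drawing with me, atom by atom. The four-membered ring runs C4, C5, C8, C7. C4 carries the carbonyl oxygen, C7 is the ring's methylene carbon, and C5 and C8 share the ring's double bond. What sits next to the reacting atoms? C8 bears a five-membered ring with two oxygens in it. What has to happen to the remaining ring bonds? On the right-hand side you see it: C4-C5 rises to a double bond, C8-C7 rises to a double bond, and C5-C8 drops to a single bond. So the four-membered ring opens. As drawn, from left to right, this step is an electrocyclic ring opening of a cyclobutenone to a vinylketene.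

That leaves you with open questions. Does the breaking bond move alone, or do its neighbours move with it? Where on the path does the saddle point lie? And what does the whole change cost?

Take the breaking bond. How long does C4-C7 get? You start from C4-C7 at 1.57 Å at the reactant end of the path, and at the top of the path you meet C4-C7 at 2.10 Å at the transition state. For the next questions, by bond order is meant the Wiberg bond order in the IAO basis, by charge the IAO charge, at B3LYP-D3(BJ)/def2-SVP. How far has this bond travelled? C4-C7 stands at 55% of its change in bond order at the transition state, with C4-C7 with a bond order of 0.45. And its neighbours in the ring? The calculation has C4-C5 with a bond order of 1.33, C8-C7 with a bond order of 1.33 and C5-C8 with a bond order of 1.41.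

What about the two atoms that part company? At the carbonyl end the calculation places 0.38 e on C4 at the reactant end of the path and then 0.40 e on C4 at the transition state. At the methylene end you find -0.31 e on C7 at the reactant end of the path and then -0.39 e on C7 at the transition state.

So where are you on the path? The saddle point is central, and along the path the bonds change in one stage.

Now for the energy. Barriers are counted from the reactant at its lowest located minimum; unless something else is named they are given in electronic energy, in the gas phase, at ωB97M-V/def2-TZVP//B3LYP-D3(BJ)/def2-SVP. How high is the climb? The calculation gives a barrier in electronic energy above the reactant at its lowest located minimum at ωB97M-V/def2-TZVP//B3LYP-D3(BJ)/def2-SVP in the gas phase that comes to 27.8 kcal/mol. And where does the step end? It ends with a -4.5 kcal/mol reaction energy in electronic energy between the reactant and the product, each at its lowest located minimum at ωB97M-V/def2-TZVP//B3LYP-D3(BJ)/def2-SVP in the gas phase.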